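Look at the bonds to be made and broken in `[CH:8]#[N+:6][NH-:7].CC(C)(C)OC(=O)[CH:4]=[CH2:1]>>CC(C)(C)OC(=O)[C@@H:4]1[NH:7][N:6]=[CH:8][CH2:1]1`. As drawn, from left to right, this step is a 1,3-dipolar cycloaddition of a nitrile imine to an alkene. Which bonds are new on the right? There are two: C8-C1 forms, and N7-C4 forms. And what is gone? No bond is cut outright, but C1-C4 drops to a single bond, and C8-N6, drawn triple on the left, stands as a double bond on the right.

Now the molecules. On the left you have two of them. One, `[CH:8]#[N+:6][NH-:7]`, is a chain of three atoms, C8, N6 and N7, with one hydrogen on C8 and one on N7, a formal plus charge on N6 and a formal minus charge on N7. The other, `[CH2:1]=[CH:4]C(=O)OC(C)(C)C`, is tert-butyl acrylate: C1 is its methylene end, and C4 carries one hydrogen and the tert-butyl ester group. Which end of the alkene takes which end of the chain? The methylene end C1 takes the carbon C8, and the ester-bearing C4 takes the nitrogen N7. On the right you have one molecule, `CC(C)(C)OC(=O)[C@H:4]1[CH2:1][CH:8]=[N:6][NH:7]1`. What is it? It is a neutral five-membered ring with two adjacent nitrogens, and C4 is now a stereocentre, drawn in one configuration.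

In this class two molecules become one; geometries, harmonic frequencies and energies are all computed at B3LYP-D3(BJ)/def2-SVP in the gas phase; a reaction energy here is the product side's energy less the reactant side's, taken between the separate, relaxed molecules of the two sides; free energies are for ideal gases at 298.15 K, each species at 1 atm. The electronic reaction energy of this step, -63.1 kcal/mol, becomes -44.6 kcal/mol in free energy: the correction amounts to +18.5 kcal/mol. Two molecules end as one, so free motion has turned into vibration: the entropy term alone comes to +14.0 kcal/mol; beside the entropy term stands +4.5 kcal/mol of zero-point energy and thermal enthalpy. Class aside, over 22,021 computed steps in which two molecules become one, none larger than 28 non-hydrogen atoms, the middle one of the corrections is +18.1 kcal/mol; four in five stay between +16.1 kcal/mol and +19.7 kcal/mol; a step of an unknown class can go by this: add 18.1 kcal/mol to its electronic reaction energy, give or take 2.0 kcal/mol. That margin comes from the classes counted, most of them cycloadditions, and does not hold for every class: many steps that join two molecules add only about 15 kcal/mol. For the 324 steps counted in this class alone the correction has a median of +19.0 kcal/mol and spans +18.1 kcal/mol to +20.4 kcal/mol in four cases of five; the step told here stands inside that range. The finer rule puts the reaction energy in free energy of a further step of the class at its electronic reaction energy plus 19.0 kcal/mol, margin 1.4 kcal/mol, as far as that range reaches from the median; what the margin covers is the correction's spread, not the error of a reaction energy. Here the rule by the count of molecules yields -45.0 kcal/mol and the calculation -44.6 kcal/mol: a gap of 0.4 kcal/mol, inside that rule's margin of 2.0 kcal/mol. By the class's median, -63.1 kcal/mol plus 19.0 kcal/mol, the estimate for this step is -44.1 kcal/mol: a gap of 0.5 kcal/mol to the computed -44.6 kcal/mol, inside the class's margin of 1.4 kcal/mol; the nearer estimate is the coarser one.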